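`[CH2:9]=[O+:2][O-:3].FC(F)(F)C(F)(F)[CH:6]=[CH2:1]`

We have two bonds to make on this board, C9-C1 and O3-C6, and the reaction as drawn is `[CH2:9]=[O+:2][O-:3].FC(F)(F)C(F)(F)[CH:6]=[CH2:1]>>FC(F)(F)C(F)(F)[C@@H:6]1[O:3][O:2][CH2:9][CH2:1]1`. Read across the arrow, C9-O2 drops to a single bond and C1-C6 drops to a single bond.

Let us take the left side slowly. In `[CH2:9]=[O+:2][O-:3]` we have a chain of three heavy atoms: C9 is the methylene end, doubly bonded to O2, the middle atom with its formal positive charge, and O3 is the terminal oxygen with its formal negative charge. In `FC(F)(F)C(F)(F)[CH:6]=[CH2:1]` C1 is the methylene end of the alkene, and C6 is the carbon that carries one hydrogen and the pentafluoroethyl group. So C9 bonds to C1, and O3 bonds to C6. O2 takes on no new partner; it stays bonded to C9 and to O3 across the arrow.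

On the right we have `FC(F)(F)C(F)(F)[C@@H:6]1[O:3][O:2][CH2:9][CH2:1]1`. This product holds a five-membered ring with an oxygen-oxygen bond in it. Walking round the ring from C6 we meet O3, O2, C9 and C1, and then C6 again. The formal charges on O2 and O3 are gone in the drawn product.

The step drawn here, read from left to right, is a 1,3-dipolar cycloaddition of a carbonyl oxide to an alkene. The path runs in one stage. The transition state that we follow has the exo shape.

Now a word on what our numbers mean. Barriers are counted from the complex of the two partners; unless something else is named they are given in electronic energy, in the gas phase, at B3LYP-D3(BJ)/def2-SVP. By bond order is meant the Wiberg bond order in the IAO basis. We leave open where the transition state lies, how far the new bonds have come there, and how high it stands; we ask each of these when we reach it.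

Our eyes go to C9-C1 and O3-C6: at 2% of the stretch of the path in which the bonds change the electronic energy at B3LYP-D3(BJ)/def2-SVP in the gas phase is 0.7 kcal/mol above the complex of the two partners, with C9-C1 at 2.70 Å (bond order 0.09), O3-C6 at 2.63 Å (0.08).

Where does the transition state lie? The transition state lies at 29% of the stretch of the path in which the bonds change. How far have the two forming bonds come there, counted by bond order? The two forming bonds have made 19% of their change in bond order at the transition state, on average: by that measure (under 40% early, over 60% late) it is early; where it lies on the way, in per cent of the stretch, is another measure. How high does the saddle point stand? The calculation gives a barrier in electronic energy above the complex of the two partners at B3LYP-D3(BJ)/def2-SVP in the gas phase that comes to 1.7 kcal/mol, and a barrier in electronic energy above the complex of the two partners at ωB97M-V/def2-TZVP//B3LYP-D3(BJ)/def2-SVP in the gas phase that comes to 3.6 kcal/mol.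

Back to C9-C1 and O3-C6: at 74% of the stretch of the path in which the bonds change the electronic energy at B3LYP-D3(BJ)/def2-SVP in the gas phase is 20.5 kcal/mol below the complex of the two partners, with C9-C1 at 1.70 Å (bond order 0.86), O3-C6 at 2.00 Å (0.68). The point at 74% of that stretch is not the path's end: its energy stands 39.4 kcal/mol above the minimum at the product end of the path. The step has a reaction energy in electronic energy between the minima at the two ends of the path at B3LYP-D3(BJ)/def2-SVP in the gas phase that comes to -59.9 kcal/mol.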